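In `C[N:2]1[C:6](=[O:3])[C:8](=O)[CH:9]=[C:7]1c1cc(F)cc(F)c1>>C/[N:2]=[C:7](\c1cc(F)cc(F)c1)[CH:9]=[C:8]=O.[C-:6]#[O+:3]` the bonds to be made and broken are these: N2-C6 breaks, C6-C8 breaks, and no bond forms between atoms that were apart.

The step drawn here, read from left to right, is a loss of carbon monoxide from a pyrrole-2,3-dione to an imidoylketene.

The reactant `C[N:2]1[C:6](=[O:3])[C:8](=O)[CH:9]=[C:7]1c1cc(F)cc(F)c1` is a five-membered ring of N2, C6, C8, C9 and C7. N2 carries a methyl group and is joined to C6 and C7 inside the ring. C6 is a carbonyl carbon with O3 on it, and C8 next to it is a second carbonyl carbon, with an oxygen that bears no label. C9 carries one hydrogen and is double-bonded to C7. C7 carries the aryl group, a phenyl ring with two fluorine atoms, both meta to the carbon that joins C7.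

C6 and O3 leave the ring as carbon monoxide, `[C-:6]#[O+:3]`, and C6-O3 rises to a triple bond. The four ring atoms that stay behind rearrange their bonds along the chain: N2-C7 rises to a double bond, C9-C7 drops to a single bond, and C8-C9 rises to a double bond. What is left is the open chain `C/[N:2]=[C:7](/[CH:9]=[C:8]=O)c1cc(F)cc(F)c1`. N2 now has two neighbours, its methyl group and C7, and C8 is a ketene carbon with double bonds to C9 and to its oxygen. As drawn, the methyl group on N2 and the aryl group on C7 stand on the same side of the new N2-C7 double bond.

The geometries come from B3LYP-D3(BJ)/def2-SVP; the barriers, electronic energies in the gas phase, count from the reactant at its lowest located minimum. Between M06-2X/def2-TZVP and ωB97M-V/def2-TZVP this step's barrier moves by 0.0 kcal/mol: from 42.7 kcal/mol to 42.7 kcal/mol. That move has a median of +0.1 kcal/mol in its class (176 steps computed alike) and runs from -0.3 kcal/mol to +0.5 kcal/mol in eight of ten: this step lies inside that span. Between M06-2X/def2-TZVP and ωB97M-V/def2-TZVP the class's median move is small, +0.1 kcal/mol: on a next step of this class computed alike it is the allowance that counts: 0.4 kcal/mol around the barrier at M06-2X/def2-TZVP with the median added, as in eight of ten or more of these steps. For this step too the sum came within the allowance: 42.8 kcal/mol, 0.1 kcal/mol from its barrier at ωB97M-V/def2-TZVP; with nothing added the two barriers lie 0.0 kcal/mol apart; this step is one of the 176 steps counted.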